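`O=[S:4]1(=O)[CH2:3][CH:2]=[C:5](c2ncco2)[C@H:9]1c1ccccc1>>O=[S:4]=O.c1ccc(/[CH:9]=[C:5](\c2ncco2)[CH:2]=[CH2:3])cc1`

`COC[C:5]1=[CH:2][CH2:3][S:4](=O)(=O)[C@@H:9]1c1ccccc1>>COC/[C:5]([CH:2]=[CH2:3])=[CH:9]\c1ccccc1.O=[S:4]=O`

The pair shown is made of two reactions of a single class: from left to right as drawn, a cheletropic loss of sulfur dioxide from a 3-sulfolene to a diene each time.

The single change between the two structures is the group on C5: an oxazole ring in the oxazol-2-yl member, joined through the ring carbon between its nitrogen and oxygen, and a chain of a methylene, an oxygen and a methyl in the methoxymethyl member, joined through the methylene. On the left-hand side of each reaction stands one molecule, a five-membered ring of one sulfur and four carbons. Its ring atoms run S4, C3, C2, C5, C9; S4 carries two oxygens, C3 is a methylene, and C9 carries a phenyl group. On the right-hand side stand two molecules: sulfur dioxide, which holds S4 and its two oxygens, and an open-chain diene with C3 at one end and the phenyl-bearing C9 at the other. C3-S4 breaks and C9-S4 breaks. C3-C2 rises to a double bond, C5-C9 rises to a double bond, and C2-C5 drops to a single bond. The changed group sits on C5 on both sides, and that places it on an atom whose bonds change. On the left, C5 is next to C9, the ring carbon bonded to S4; on the right, C5 links the two double bonds of the diene.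

Reactants and products keep the structures optimised at B3LYP-D3(BJ)/def2-SVP, at whichever level their energy is computed; lower means more negative or less positive, and a lower member is named only where the two differ by more than 1.0 kcal/mol; for both members the reaction energy is taken between the separate, relaxed molecules of the two sides, right-hand side less left-hand side; only the level changes; the reaction energies stay electronic and in the gas phase.

The reaction energies at B3LYP/def2-SVP are 1.9 kcal/mol (the oxazol-2-yl member) and 0.3 kcal/mol (the methoxymethyl member), so that the methoxymethyl member lies 1.6 kcal/mol lower.

Taken at B3LYP-D3(BJ)/def2-SVP, the reaction energy is 10.3 kcal/mol in the oxazol-2-yl member's case and 9.8 kcal/mol in the methoxymethyl member's: too close to call, the difference being 0.5 kcal/mol.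

On paper, the methoxymethyl member's reaction forwards and the oxazol-2-yl member's backwards add up to an exchange, whose energy is the methoxymethyl member's reaction energy less the oxazol-2-yl member's.

On going from B3LYP/def2-SVP to B3LYP-D3(BJ)/def2-SVP the reaction energy of the oxazol-2-yl member shifts by +8.4 kcal/mol, the one of the methoxymethyl member by +9.5 kcal/mol; the difference was -1.6 kcal/mol and becomes -0.5 kcal/mol: a change of 1.1 kcal/mol.

From 293 reactions of this class 397 pairs were formed and counted: the median shift of a reaction energy is 7.8 kcal/mol in size, the median change of a difference 0.3 kcal/mol; eight in ten differences change by 0.9 kcal/mol or less; ranking is possible at B3LYP/def2-SVP for 300 pairs: at B3LYP-D3(BJ)/def2-SVP the ranking comes out the same in 284, opposite in none, too close to call in 16; this pair was itself counted.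

Given a further pair from this class, take the difference as it stands at B3LYP/def2-SVP and use that value at B3LYP-D3(BJ)/def2-SVP: eight pairs out of ten stay within 0.9 kcal/mol; the lower member stays the lower in 284 of 300 pairs that can be ranked; single reaction energies are shifted at least twice as much, 7.8 kcal/mol against 0.3 kcal/mol in the median; what is measured is the change of level, not the error of either level.

This pair's own difference changes by 1.1 kcal/mol between the two settings, outside the rule's 0.9 kcal/mol; at B3LYP/def2-SVP the lower reaction energy belongs to the methoxymethyl member; at B3LYP-D3(BJ)/def2-SVP the call is too close.

How often such an estimate holds was counted on some computed cases of the class; for further cases it may hold less often.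

The reaction energies are better taken from ωB97M-V/def2-TZVP, which on the same geometries gives +18.5 kcal/mol for the oxazol-2-yl member and +19.0 kcal/mol for the methoxymethyl member.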